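Groups first. In `c1ccc([C:1]#[N+:4][CH2-:5])cc1` C1 carries a phenyl ring and is triple-bonded to N4, which has the formal positive charge; C5, on the other side of N4, is a methylene end with the formal negative charge. In `Brc1ccc([C:7]#[CH:2])cc1` C2 is the terminal alkyne carbon with its hydrogen, and C7 carries the bromophenyl ring. The whole step as drawn: `c1ccc([C:1]#[N+:4][CH2-:5])cc1.Brc1ccc([C:7]#[CH:2])cc1>>Brc1ccc([C:7]2=[CH:2][C:1](c3ccccc3)=[N:4][CH2:5]2)cc1`. Two bonds form: C1-C2 and C5-C7. C2-C7 drops to a double bond, and so does C1-N4. The product as drawn has a five-membered ring.

As drawn, from left to right, this step is a 1,3-dipolar cycloaddition of a nitrile ylide to an alkyne.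

The forecaster reasoned that the methylene end would hold a high-lying filled orbital. It reasoned that the phenyl on C1 would delocalize that orbital only modestly. It expected donation from the ylide into the empty orbital of the alkyne to dominate. The forecaster thought that bending the alkyne and the ylide into the ring geometry would cost real energy and keep the barrier from vanishing. For the overall energy, the forecaster argued that two strong sigma bonds would form at the expense of two pi bonds and the charge separation of the ylide. It expected a conjugated imine and an aryl-conjugated alkene in the ring to add to the gain. The forecaster judged that phenyl stabilization of the ylide and lost aryl conjugation would trim this only slightly.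

Energies now. What follows is electronic energy at ωB97M-V/def2-TZVP on geometries from B3LYP-D3(BJ)/def2-SVP in the gas phase wherever nothing else is named, with each barrier counted from the separated molecules. The calculation gives a barrier of 7.9 kcal/mol in electronic energy above the separated molecules at ωB97M-V/def2-TZVP//B3LYP-D3(BJ)/def2-SVP in the gas phase. As to that barrier, the blind forecast of 9.0 kcal/mol for the barrier in electronic energy above the separated molecules at ωB97M-V/def2-TZVP//B3LYP-D3(BJ)/def2-SVP in the gas phase came out 1.1 kcal/mol too high, which counts as a hit.

Next kind of energy: with the vibrations switched on, the saddle point stands at a barrier of 8.3 kcal/mol in electronic energy with zero-point energy above the separated molecules at ωB97M-V/def2-TZVP//B3LYP-D3(BJ)/def2-SVP in the gas phase. Enthalpy comes as a barrier of 8.4 kcal/mol in enthalpy above the separated molecules at ωB97M-V/def2-TZVP//B3LYP-D3(BJ)/def2-SVP in the gas phase. Free energy is the next stop, with a barrier of 19.4 kcal/mol in free energy (harmonic, 1 atm) above the separated molecules at ωB97M-V/def2-TZVP//B3LYP-D3(BJ)/def2-SVP in the gas phase.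

Note to self on low modes after Grimme: each vibration's entropy lies between that of a harmonic oscillator and that of a free rotor, the softer the vibration the closer to the rotor, while zero-point energy and enthalpy stay harmonic. That treatment yields a barrier of 21.4 kcal/mol in free energy (low modes after Grimme, 1 atm) above the separated molecules at ωB97M-V/def2-TZVP//B3LYP-D3(BJ)/def2-SVP in the gas phase. The standard state is the last switch, and it leaves a barrier of 17.5 kcal/mol in free energy (harmonic, 1 M) above the separated molecules at ωB97M-V/def2-TZVP//B3LYP-D3(BJ)/def2-SVP in the gas phase. Its partner is a barrier of 19.6 kcal/mol in free energy (low modes after Grimme, 1 M) above the separated molecules at ωB97M-V/def2-TZVP//B3LYP-D3(BJ)/def2-SVP in the gas phase.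

Now the same geometries at other levels: the barrier in electronic energy above the separated molecules in the gas phase, always with the saddle point and the minima on both sides as optimised at B3LYP-D3(BJ)/def2-SVP, comes to 4.1 kcal/mol at B3LYP-D3(BJ)/def2-SVP, 2.6 kcal/mol at B3LYP-D3(BJ)/6-31G(d), 6.7 kcal/mol at ωB97X-D/def2-SVP and 7.9 kcal/mol at ωB97M-V/def2-TZVP. Pair by pair, set against B3LYP-D3(BJ)/def2-SVP, B3LYP-D3(BJ)/6-31G(d)//B3LYP-D3(BJ)/def2-SVP lowers the barrier, counted from the separated molecules, by 1.5 kcal/mol, both in electronic energy in the gas phase. Next, set against B3LYP-D3(BJ)/def2-SVP, ωB97X-D/def2-SVP//B3LYP-D3(BJ)/def2-SVP raises the barrier, counted from the separated molecules, by 2.6 kcal/mol, both in electronic energy in the gas phase.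

Solvent comes last. Here, going from the gas phase to a conductor-like polarizable continuum model of toluene at B3LYP-D3(BJ)/def2-SVP, in electronic energy, moves the barrier, counted from the separated molecules, by 0.6 kcal/mol, which counts as about the same, and going from the gas phase to the SMD (solvation model based on density) continuum model of toluene at B3LYP-D3(BJ)/def2-SVP, in electronic energy, raises the barrier, counted from the separated molecules, by 1.1 kcal/mol. Then, going from the gas phase to a conductor-like polarizable continuum model of acetonitrile at B3LYP-D3(BJ)/def2-SVP, in electronic energy, raises the barrier, counted from the separated molecules, by 1.2 kcal/mol, and going from the gas phase to the SMD (solvation model based on density) continuum model of acetonitrile at B3LYP-D3(BJ)/def2-SVP, in electronic energy, raises the barrier, counted from the separated molecules, by 1.3 kcal/mol.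

Where the step leads. The step has a -93.1 kcal/mol reaction energy in electronic energy between the minima at the two ends of the path at ωB97M-V/def2-TZVP//B3LYP-D3(BJ)/def2-SVP in the gas phase. It also has a -89.6 kcal/mol reaction energy in electronic energy between the minima at the two ends of the path at B3LYP-D3(BJ)/def2-SVP in the gas phase. Its third figure is a -97.0 kcal/mol reaction energy in electronic energy between the separate, relaxed molecules of the two sides at ωB97M-V/def2-TZVP//B3LYP-D3(BJ)/def2-SVP in the gas phase. The blind forecast of -58.0 kcal/mol for the reaction energy in electronic energy between the separate, relaxed molecules of the two sides at ωB97M-V/def2-TZVP//B3LYP-D3(BJ)/def2-SVP in the gas phase came out 39.0 kcal/mol too high.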